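In `CC(C)C[C:6](=[CH2:8])[CH-:9][N+:3]#[C:2]C>>CC(C)C[C:6]1=[CH:9][N:3]=[C:2](C)[CH2:8]1`, the one bond to be made is C2-C8, and no bond is broken outright. As drawn, from left to right, this step is a 1,5-electrocyclisation of a C-vinyl nitrile ylide. The reactant is an open chain of five heavy atoms in a row, C8, C6, C9, N3 and C2, and it carries two substituents. C8 is a methylene end, doubly bonded to C6 and bearing two hydrogens. C6 carries the isobutyl group and has no hydrogen. C9 bears one hydrogen and the formal negative charge, and it links C6 to N3. N3 bears the formal positive charge and is triply bonded to C2. C2 carries the methyl group and has no hydrogen. The two formal charges stand on adjacent atoms, and the molecule as a whole is neutral. The isobutyl and methyl groups stand outside the five-atom chain, and no bond within either group changes. The two ends of the chain are C8 and C2, so joining them closes a ring. The new bond C2-C8 gives a five-membered ring of C2, N3, C9, C6 and C8, the first ring in this molecule. In the same step, C2-N3 drops to a double bond, C6-C8 drops to a single bond, and C9-C6 rises to a double bond. No hydrogen changes its atom, and the product is a neutral isomer of the reactant with no formal charges. C8 is now a ring methylene, and C9 keeps its one hydrogen. Counted from the reactant at its lowest located minimum: electronic energies, gas phase, geometries from B3LYP-D3(BJ)/def2-SVP throughout. Between B3LYP/def2-SVP and B3LYP-D3(BJ)/def2-SVP this step's barrier moves by -0.2 kcal/mol: from 13.5 kcal/mol to 13.3 kcal/mol. That move has a median of -0.8 kcal/mol in its class (66 steps computed alike) and runs from -1.5 kcal/mol to -0.2 kcal/mol in eight of ten: this step lies at the upper edge of that span. For a next step of this class computed alike: add the class's median to the barrier at B3LYP/def2-SVP and allow for 0.7 kcal/mol: in eight of ten or more of these steps the sum lay that near the barrier at B3LYP-D3(BJ)/def2-SVP. For this step the sum is 12.7 kcal/mol and the barrier at B3LYP-D3(BJ)/def2-SVP 13.3 kcal/mol: 0.6 kcal/mol apart, within the allowance; taken as it is, the barrier at B3LYP/def2-SVP misses that at B3LYP-D3(BJ)/def2-SVP by 0.2 kcal/mol; this step is one of the 66 steps counted.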